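You asked what separates the chair path from the boat path when this ether rearranges, and how far apart their barriers lie.

Start with the drawing, `c1coc([C:1]([O:2][CH2:5][CH:6]=[CH2:4])=[CH2:7])n1`, and walk along the chain of labelled atoms. C1 carries the oxazole ring, is singly bonded to O2 and is doubly bonded to the methylene end C7. O2 is joined to C5, a methylene group. C5 is joined to C6, and C6 carries a double bond to the terminal methylene C4. Hydrogen aside, the oxazole ring is the one group on any of these atoms, and none of the ring's own atoms is labelled as reacting.

Now look at the whole change, `c1coc([C:1]([O:2][CH2:5][CH:6]=[CH2:4])=[CH2:7])n1>>c1coc([C:1](=[O:2])[CH2:7][CH2:4][CH:6]=[CH2:5])n1`. Read the two sides against each other. C7-C4 forms and O2-C5 breaks. C1-O2 rises to a double bond, and C5-C6 rises to a double bond. C7-C1 drops to a single bond, and C6-C4 drops to a single bond. In the product, C1 has become a carbonyl carbon that still bears the oxazole ring. The chain runs on from C1 through C7 and C4 to C6, and the new double bond stands at its far end, between C6 and C5.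

So where is the fork? Both paths make and break exactly these bonds, and both start from the same ether and reach the same ketone. At the transition state the reacting atoms form a ring of six atoms on either path. They go by the name of that ring's shape: chair on one path, boat on the other.

Before any energy, it helps to hear what a forecaster expected from the structures. The forecaster reasoned that the boat would enforce eclipsing and a repulsion across the ring between C1 and C6. It thought that the chair would avoid both. The forecaster argued that the oxazole ring on C1 would help both transition states about equally through conjugation with the forming carbonyl. The forecaster reasoned that the allyl part and C7 would carry no group able to alter this picture. The forecaster expected that the chair path would have the lower barrier. It guessed that the gap would be that of a simple, lightly substituted system.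

Barriers are counted from the reactant at its lowest located minimum; unless something else is named they are given in electronic energy, in the gas phase, at ωB97M-V/def2-TZVP//B3LYP-D3(BJ)/def2-SVP. On the ordering of the two paths, the blind forecast that the chair path would have the lower barrier holds: the barrier in electronic energy above the reactant at its lowest located minimum at ωB97M-V/def2-TZVP//B3LYP-D3(BJ)/def2-SVP in the gas phase on the chair path, 28.6 kcal/mol, is lower than that on the boat path, 33.9 kcal/mol. The blind forecast of 6.0 kcal/mol for the gap by which the chair path would lie below the other, both barriers taken in electronic energy above the reactant at its lowest located minimum at ωB97M-V/def2-TZVP//B3LYP-D3(BJ)/def2-SVP in the gas phase, came out 0.7 kcal/mol too large, which counts as a hit.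

Placed on one scale, the barrier in electronic energy above the reactant at its lowest located minimum at ωB97M-V/def2-TZVP//B3LYP-D3(BJ)/def2-SVP in the gas phase of the boat path lies 5.3 kcal/mol above that of the chair path, and the chair path is favoured over the boat path, of the paths computed. Both paths end at the ketone `C=CCCC(=O)c1ncco1`, and the reaction energy in electronic energy between the separate, relaxed molecules of the two sides at ωB97M-V/def2-TZVP//B3LYP-D3(BJ)/def2-SVP in the gas phase on the chair path, -19.4 kcal/mol, and that on the boat path, -19.4 kcal/mol, are about the same.

That covers the energies at the two ends and at the top of each path. What do the two transition states look like from inside? For that we need a measure of how far each bond has changed, and by bond order is meant the Wiberg bond order in the IAO basis, by charge the IAO charge, at B3LYP-D3(BJ)/def2-SVP. Where does the saddle point sit along each path? The transition state is central in both paths.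

Take O2-C5, the bond that breaks, and compare its progress on the two paths: the share of its change in bond order that O2-C5 has made at the boat transition state, 56%, is larger than that at the chair transition state, 48%. Within the boat, the breaking bond and the forming bond can also be set against each other: at the boat transition state, O2-C5 is further along than C7-C4. Turning to the forming bond and to the charges on four of the reacting atoms, the two paths are about the same in the share of its change in bond order that C7-C4 has made, the charge on C7, the charge on O2, the charge on C5 and the charge on C4, all at the transition state.

Last comes a second pair of barriers, taken at the level of the geometries: the barrier in electronic energy above the reactant at its lowest located minimum at B3LYP-D3(BJ)/def2-SVP in the gas phase on the chair path, 24.4 kcal/mol, is lower than that on the boat path, 28.7 kcal/mol.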